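`C[SiH2:5][CH2:6]/[CH:9]=[CH:4]/c1ccccn1`

Start with the bonds: Si5-C4 forms and Si5-C6 breaks. Here is the step as drawn: `C[SiH2:5][CH2:6]/[CH:9]=[CH:4]/c1ccccn1>>C[SiH2:5][C@H:4](c1ccccn1)[CH:9]=[CH2:6]`. As drawn, from left to right, this step is a 1,3-silyl shift of an allylsilane.

Read the left side with me. Silicon carries a methyl group and two hydrogens, and its fourth bond goes to the methylene carbon C6. C6 is joined to C9, and C9 is doubly bonded to C4. C4 carries the ring. The ring is a pyridine, six atoms with one nitrogen among them, and it is attached through the carbon next to that nitrogen. Now the right side. Silicon keeps its methyl group and its two hydrogens, but its fourth bond now goes to C4, which still carries the ring. C4 is also joined to C9, and C9 is doubly bonded to C6, a methylene end. Two carbon-carbon bonds change as drawn as well: C6-C9 rises to a double bond and C9-C4 drops to a single bond. You have three carbons in a row, C6, C9 and C4, and Si5 trades one end of that row for the other.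

Two conventions come next, and then you can walk the path. Read every energy as electronic energy at B3LYP-D3(BJ)/def2-SVP in the gas phase unless the sentence names something else, and every barrier as measured from the minimum at the reactant end of the path. For the bonds, by bond order is meant the Wiberg bond order in the IAO basis, by charge the IAO charge.

Look at Si5 and its two carbons, C6 and C4: 1% of the way along the stretch of the path in which the bonds change the electronic energy at B3LYP-D3(BJ)/def2-SVP in the gas phase lies 19.8 kcal/mol above the minimum at the reactant end of the path; Si5-C4 measures 2.92 Å (bond order 0.03), Si5-C6 measures 1.94 Å (0.79). Where does the transition state lie? 55% of the stretch of the path in which the bonds change lies before the transition state. How high is it? The calculation gives a barrier of 43.7 kcal/mol at B3LYP-D3(BJ)/def2-SVP in the gas phase, in electronic energy, above the minimum at the reactant end of the path. Beside it stands a barrier of 43.3 kcal/mol at ωB97M-V/def2-TZVP//B3LYP-D3(BJ)/def2-SVP in the gas phase, in electronic energy, above the minimum at the reactant end of the path.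

The path runs in one stage. Do Si5-C6 and Si5-C4 change together, or one after the other? Along the path Si5-C6 changes before Si5-C4. Si5-C6 has made half of its change by 37% of the stretch of the path in which the bonds change, and Si5-C4 has made half of its change by 69% of that stretch. At the transition state, which of the two bonds has come further? Si5-C6 is further along than Si5-C4 at the transition state. How far have the two bonds come at that point? At the transition state the two forming and breaking bonds stand, on average, at 52% of their change in bond order; under 40% counts as early and over 60% as late, so it is central; the per cent of the stretch measures something else, the place on the way.

Return now to Si5 and its two carbons, C4 and C6: 97% of the way along the stretch of the path in which the bonds change the electronic energy at B3LYP-D3(BJ)/def2-SVP in the gas phase lies 23.5 kcal/mol above the minimum at the reactant end of the path; Si5-C4 measures 2.00 Å (bond order 0.73), Si5-C6 measures 2.86 Å (0.04). From the point at 97% of that stretch the energy has 19.2 kcal/mol yet to fall to the minimum at the product end of the path. Last comes a reaction energy of 4.3 kcal/mol at B3LYP-D3(BJ)/def2-SVP in the gas phase, in electronic energy, between the minima at the two ends of the path.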